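Look at the drawn reaction, `CC(C)O[C:1]1=[CH:5][C@H:4](C)[S:9](=O)(=O)[CH2:6]1>>CC(C)O[C:1](/[CH:5]=[CH:4]/C)=[CH2:6].O=[S:9]=O`, and name the bonds that have to be made and broken by their atom labels: C4-S9 and C6-S9 must break.

The step drawn here, read from left to right, is a cheletropic loss of sulfur dioxide from a 3-sulfolene to a diene.

What do you start from? The reactant, `CC(C)O[C:1]1=[CH:5][C@H:4](C)[S:9](=O)(=O)[CH2:6]1`, is one five-membered ring of four carbons and one sulfur, and it holds a single carbon-carbon double bond. What sits at the reacting atoms? C1 carries an isopropoxy group through its oxygen, and C5 stands at the other end of the ring's double bond. C4 carries a methyl group and is the one stereocentre of the reactant. C6 is a methylene group. S9, bound to both C4 and C6, carries two doubly bonded oxygens, and it departs with them as `O=S=O`.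

What stands on the other side? The second product is the open-chain diene `[CH2:6]=[C:1](/[CH:5]=[CH:4]/C)OC(C)C`, which has neither a ring nor a sulfur atom. Which bonds are new? You will find no new link between atoms that were apart: C4-C5 rises to a double bond, C1-C6 rises to a double bond, and C5-C1 drops to a single bond. C6 is now a methylene end, and C4 is no longer a stereocentre: its double bond to C5 is drawn trans.

Both reaction energies are taken between the separate, relaxed molecules of the two sides, the reactant side's energy being taken off the product side's; throughout this class one molecule becomes two; energies, geometries and harmonic frequencies alike come from B3LYP-D3(BJ)/def2-SVP, gas phase. A correction of -3.8 kcal/mol leads from this step's reaction energy of 7.7 kcal/mol in electronic energy to 3.9 kcal/mol with zero-point energy. The correction is a change in zero-point energy, the energy that every vibration keeps even at absolute zero: where one molecule splits, some of its vibrations turn into translation and rotation of the two parts, which takes from the product side's zero-point energy. Over all 8,144 computed steps in which one molecule becomes two, whatever their class, none larger than 24 non-hydrogen atoms, the corrections have their median at -3.8 kcal/mol; -5.0 kcal/mol to -2.4 kcal/mol holds four in five; a step of an unknown class can go by this: take 3.8 kcal/mol off its electronic reaction energy, give or take 1.4 kcal/mol. -3.5 kcal/mol is the median correction of 493 counted steps of this one class; four in five of them lie from -3.8 kcal/mol to -3.2 kcal/mol; this step's own correction lies at the lower end of that range. To estimate the reaction energy with zero-point energy of a further step of this class, take 3.5 kcal/mol off its electronic reaction energy and allow 0.3 kcal/mol, that range's farthest reach from its median; a margin here is on the correction alone, not on the reaction energy's own accuracy. On this step the rule by the count of molecules gives 3.9 kcal/mol, which is the computed value to the tenth. The class's rule, worked likewise: 7.7 kcal/mol less 3.5 kcal/mol gives 4.2 kcal/mol, 0.3 kcal/mol from the computed 3.9 kcal/mol, inside the class's margin of 0.3 kcal/mol; on this step the rule by the count of molecules is the closer of the two. On the same geometries the more reliable ωB97M-V/def2-TZVP gives this step an electronic reaction energy of +17.0 kcal/mol.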